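`c1[c:2]2c(ccc1)N[C@H](O[CH2:3]2)c1c([nH]c2ccccc12)C.[O:1][N:9]1C(c2ccccc2C1=O)=O`

How high is the barrier for this step, and how long are the two bonds to H3 at its transition state: `c1[c:2]2c(ccc1)N[C@H](O[CH2:3]2)c1c([nH]c2ccccc12)C.[O:1][N:9]1C(c2ccccc2C1=O)=O>>c1cccc2c1[nH]c(C)c2[C@H]1O[CH:3][c:2]2c(N1)cccc2.c1cc2c(C(=O)[N:9](C2=O)[OH:1])cc1`?

The forecaster thought that the carbon radical formed at C3 would be stabilised twice. The aromatic ring should delocalise the spin, and the lone pair on the adjacent oxygen should add a three-electron interaction. The ring nitrogen on that aromatic ring should donate electron density and weaken the carbon-hydrogen bond further. The forecaster was given the structures, the changing bonds, the method and the questions, but no number.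

Now look at the drawing with me. In the substrate, C3 belongs to a six-membered ring, where it is bonded to the aromatic carbon C2 and to the ring oxygen, and it carries H3. In the phthalimide oxyl, O1 sits on N9. The C3-H3 bond breaks and the H3-O1 bond forms. This is a hydrogen atom transfer to the phthalimide N-oxyl radical.

The forecaster expected the breaking bond to be a little weaker than the oxygen-hydrogen bond that forms, so the step should be mildly exothermic. It reasoned that the two carbonyl groups would make the abstractor electrophilic. The substrate was thought to be electron rich, and polar character in the transition state should lower the barrier. The forecaster argued that a delocalised and fairly persistent radical would never abstract without a barrier, and that moving a hydrogen between heavy atoms would cost real reorganisation. The forecaster assumed that the loss of soft modes and the lower zero-point energy would roughly offset each other, with a small net increase in free energy. A slightly exothermic transfer should give a nearly central, slightly early transition state. The forecaster inferred a figure for the barrier and a length each for C3-H3 and H3-O1 from this picture.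

Now to the calculation. The zero is the complex of the two partners, with gas-phase free energy (298 K, 1 atm, Grimme's treatment of low modes). Energies and coordinates are those of OrbMol v2, a neural network potential. The potential imitates ωB97M-V with def2-TZVPD. Every electronic energy carries a correction from a small network trained on related steps at the potential's target DFT level.

The reactants face a barrier that comes to 12.7 kcal/mol, and the blind guess of 11.0 kcal/mol for the barrier lay 1.7 kcal/mol too low. Next comes an energy change of -1.4 kcal/mol from start to end of the path, where the products stay together as one complex. Just one starting arrangement and conformer of the partners was followed.

Let us go through the bonds one at a time. The link from C3 to the aromatic ring appears as C2-C3 at 1.51 Å in the path's first minimum, C2-C3 at 1.47 Å at the saddle and C2-C3 at 1.41 Å at the path's product end. On the abstractor, the optimised structures give N9-O1 measuring 1.25 Å at the path's start, N9-O1 at 1.32 Å at the transition state and N9-O1 at 1.36 Å at the path's end.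

For the bond that breaks, the calculation yields C3-H3 at 1.10 Å at the reactant end of the path and C3-H3 at 1.27 Å at the saddle. The forecast of 1.27 Å for C3-H3 proved right to the printed digit.

For the new bond, the computed structures have H3-O1 at 0.98 Å at the product end and H3-O1 at 1.32 Å in the transition state. The forecast of 1.24 Å for H3-O1 proved 0.08 Å too short. The thermal terms stem from the potential without the correction.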